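Here is the reaction, and your job is to name the bonds that have to be made and broken, atom by atom: `[CH:4]#[N+:7][CH2-:6].NC(=O)[CH:2]=[CH2:3]>>NC(=O)[C@H:2]1[CH2:6][N:7]=[CH:4][CH2:3]1`. As drawn, from left to right, this step is a 1,3-dipolar cycloaddition of a nitrile ylide to an alkene. Which bonds have to be made? Two, C4-C3 and C6-C2, and each joins an end of one molecule to an end of the other. Which have to be broken? As drawn, none breaks outright: each molecule keeps its skeleton, and what it gives up is multiple bonding.

Now read the three heavy atoms of the nitrile ylide, `[CH:4]#[N+:7][CH2-:6]`. C4 carries one hydrogen and is joined to N7 by a triple bond. N7 carries the formal positive charge and has a single bond to C6. C6 is a methylene end with the formal negative charge. The chain of reacting atoms runs C4, N7, C6, and its two ends, C4 and C6, are the atoms that take up new bonds.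

What about the alkene, `[CH2:3]=[CH:2]C(N)=O`? Its double bond joins C2 and C3. C3 is a methylene end with two hydrogens. C2 bears one hydrogen and the amide group, attached through its carbonyl carbon; no bond of that group changes as drawn. C3-C2 drops to a single bond. Which end meets which? C3 meets C4, and C2, the carbon with the amide group, meets C6.

The product, `NC(=O)[C@@H:2]1[CH2:3][CH:4]=[N:7][CH2:6]1`, is a five-membered ring of four carbons and one nitrogen, closed by the two new bonds, with a carbon-nitrogen double bond in place of the triple bond at N7. Both formal charges are gone, and C2 is now a stereocentre, drawn with one configuration.

The geometries come from B3LYP-D3(BJ)/def2-SVP; the barriers, electronic energies in the gas phase, count from the complex of the two partners. The barriers here count from the complex to which the two molecules first bind: at B3LYP-D3(BJ)/def2-SVP it lies 5.7 kcal/mol below them, and from them the barrier would read -1.4 kcal/mol, a negative number. One caution: in a basis of this size each partner borrows the other's basis functions once the two are close, which lowers the complex and the transition state by a few kcal/mol against the separated molecules (basis-set superposition). At B3LYP-D3(BJ)/def2-SVP this step's barrier is 4.3 kcal/mol, at B3LYP-D3(BJ)/def2-TZVP 4.0 kcal/mol: a move by -0.3 kcal/mol. Its class, 193 steps computed alike, has a median of +0.3 kcal/mol for that change, with eight of ten from -0.3 kcal/mol to +0.7 kcal/mol: this step lies at the lower edge of that span. The class's median move, +0.3 kcal/mol, is small: what counts on a next step of this class computed alike is the allowance: the barrier at B3LYP-D3(BJ)/def2-SVP with the median added came within 0.6 kcal/mol of the barrier at B3LYP-D3(BJ)/def2-TZVP in eight of ten or more of these steps. On this step itself 4.3 kcal/mol with the median added gives 4.6 kcal/mol, 0.6 kcal/mol from the 4.0 kcal/mol at B3LYP-D3(BJ)/def2-TZVP: within that allowance; taken as it is, the barrier at B3LYP-D3(BJ)/def2-SVP misses that at B3LYP-D3(BJ)/def2-TZVP by 0.3 kcal/mol; this step is itself among the 193 steps counted.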